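`COCN1[CH2:8][CH:3]=[CH:9][CH2:5]1>>COCn1[cH:8][cH:3][cH:9][cH:5]1.[H][H]`

`CCN1[CH2:8][CH:3]=[CH:9][CH2:5]1>>CCn1[cH:8][cH:3][cH:9][cH:5]1.[H][H]`

One class holds both reactions shown: taken from left to right as drawn, either one is a loss of dihydrogen from a five-membered ring (a 1,4-elimination across the ring).

One group separates the two structures: the methoxymethyl member carries a methoxymethyl group on the ring nitrogen, and the ethyl member carries an ethyl group there. The left-hand side of each reaction is a single molecule, a five-membered ring of that nitrogen and four carbons. C8 and C5 are the ring carbons bonded to the nitrogen, each with two hydrogens, and C3=C9 is the double bond between them. The right-hand side has two molecules: the ring with two double bonds, and dihydrogen. In both members, H8-C8 and C5-H5 break and H8-H5 forms. C8-C3 rises to a double bond, C9-C5 rises to a double bond, and C3-C9 drops to a single bond. On both sides the changed group stands on the nitrogen, next to C8 and C5.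

Which member has the lower, that is the more negative, reaction energy is said only for differences above 1.0 kcal/mol; neither the kind of energy nor the medium changes: each number is an electronic reaction energy in the gas phase; for both members the reaction energy is taken between the separate, relaxed molecules of the two sides, right-hand side less left-hand side; the same structures, those optimised at B3LYP-D3(BJ)/def2-SVP, are used at both levels.

At B3LYP-D3(BJ)/def2-SVP, 5.3 kcal/mol is computed as the reaction energy of the methoxymethyl member, 2.8 kcal/mol as that of the ethyl member; the two differ by 2.5 kcal/mol, with the ethyl member the lower.

The methoxymethyl member's reaction energy at ωB97M-V/def2-TZVP amounts to 6.5 kcal/mol, the ethyl member's to 5.0 kcal/mol: the ethyl member is lower in reaction energy by 1.5 kcal/mol.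

The ethyl member's reaction energy less the methoxymethyl member's equals the energy of an exchange on paper, in which the ethyl member's reaction runs forwards and the methoxymethyl member's backwards.

Between B3LYP-D3(BJ)/def2-SVP and ωB97M-V/def2-TZVP the shifts in reaction energy are +1.2 kcal/mol for the methoxymethyl member, +2.2 kcal/mol for the ethyl member; with its sign, the difference is -2.5 kcal/mol before and -1.5 kcal/mol after the change, 1.0 kcal/mol apart.

The count for this class covers 213 pairs built from 178 reactions: this change of level shifts a reaction energy by 1.5 kcal/mol and the difference within a pair by 0.1 kcal/mol, median sizes; in eight pairs out of ten the difference changes by at most 0.3 kcal/mol; ranking is possible at B3LYP-D3(BJ)/def2-SVP for 88 pairs: at ωB97M-V/def2-TZVP the ranking comes out the same in 83, opposite in none, too close to call in 5; that count includes this pair.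

Given a further pair from this class, the difference at ωB97M-V/def2-TZVP can be put equal to the one at B3LYP-D3(BJ)/def2-SVP, a rule that is off by 0.3 kcal/mol or less eight times out of ten; of the 88 ranked pairs the ranking survives in 83; one reaction energy alone shifts by 1.5 kcal/mol in the median, at least double the 0.1 kcal/mol of a difference; agreement between the two settings is counted; the accuracy of either level is a separate matter.

The rule, applied to this pair, misses by 1.0 kcal/mol, outside the 0.3 kcal/mol allowed; the ranking is the same both times: the ethyl member lies lower at B3LYP-D3(BJ)/def2-SVP and at ωB97M-V/def2-TZVP.

How often such an estimate holds was counted on some computed cases of the class; for further cases it may hold less often.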